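Which bonds change in the step `O=C1CC[N+:3](=[CH2:7])[N-:2]1.C[C:4]#[C:8]c1cccc(F)c1>>C[C:4]1=[C:8](c2cccc(F)c2)[N:2]2C(=O)CC[N:3]2[CH2:7]1`, and how high is its barrier?

In `[CH2:7]=[N+:3]1CCC(=O)[N-:2]1`, a five-membered ring holds a carbonyl carbon, two methylene carbons and two adjacent nitrogens. N2 carries the formal negative charge and is bonded to the carbonyl carbon and to N3. N3 carries the formal positive charge and is bonded to a ring methylene carbon and, by a double bond, to C7, a methylene end outside the ring. In `C[C:4]#[C:8]c1cccc(F)c1`, a triple bond joins C4 and C8; C4 bears a methyl group, and C8 bears a phenyl ring with fluorine meta to that attachment.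

As drawn, from left to right, this step is a 1,3-dipolar cycloaddition of an azomethine imine to an alkyne.

Two bonds form. C7-C4 is a new bond between the methylene end and the alkyne carbon bearing the methyl group. N2-C8 is a new bond between the nitrogen next to the carbonyl group and the alkyne carbon bearing the aryl ring. C7-N3 drops to a single bond, and C4-C8 drops to a double bond. The product `C[C:4]1=[C:8](c2cccc(F)c2)[N:2]2C(=O)CC[N:3]2[CH2:7]1` has a new five-membered ring of C4, C8, N2, N3 and C7, fused to the original ring through the two nitrogens. N2 and N3 are neutral in it, and C4 and C8 are its two alkene carbons.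

Electronic energies in the gas phase, barriers from the separated molecules; both levels on geometries from B3LYP-D3(BJ)/def2-SVP. +5.5 kcal/mol: by so much this step's barrier moves from B3LYP-D3(BJ)/def2-SVP, 6.1 kcal/mol, to ωB97M-V/def2-TZVP, 11.6 kcal/mol. The moves of 392 steps computed alike in its class have the median +5.2 kcal/mol; between +4.0 kcal/mol and +6.7 kcal/mol fall eight of ten moves: this step lies inside that span. For a next step of this class computed alike, add the class's median to its barrier at B3LYP-D3(BJ)/def2-SVP and allow 1.5 kcal/mol either way for the barrier at ωB97M-V/def2-TZVP: for eight of ten or more of the counted steps the allowance was enough. Before anything is added, this step's two barriers stand 5.5 kcal/mol apart; once the median is added the distance is 0.3 kcal/mol (the sum: 11.3 kcal/mol): within the allowance. The 392 steps counted include this step.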